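Before any energy, what can be read off the drawing? Take the 4-fluorophenyl member: `Fc1ccc([C:8]2=[C:4](F)[C:1](=[O:5])[C:2](=[O:10])[O:7]2)cc1>>[O+:10]#[C-:2].Fc1ccc([C:8](=[O:7])[C:4](F)=[C:1]=[O:5])cc1`. Its ring has five atoms, one oxygen and four carbons. C2 carries O10 as a carbonyl group and is joined to the ring oxygen O7. Next to it stands C1, a second carbonyl carbon, with O5. C4 bears a fluorine. C8 is joined to O7, is double-bonded to C4, and bears the group that varies.

Which bonds have to change? As drawn, O7-C2 breaks and C2-C1 breaks, and C2 leaves with O10 as `[C-]#[O+]`, with C2-O10 rising to a triple bond. The rest stays behind as `[O:5]=[C:1]=[C:4](F)[C:8](=[O:7])c1ccc(F)cc1`. In that fragment O7-C8 rises to a double bond, C4-C8 drops to a single bond and C1-C4 rises to a double bond.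

What differs, and how close to all this does it sit? Only the group on C8 differs, and C8 is one bond away from O7 and from C4. In `[O:10]=[C:2]1[O:7][C:8](c2ccc(F)cc2)=[C:4](F)[C:1]1=[O:5]` and in `COC(=O)c1ccc([C:8]2=[C:4](F)[C:1](=[O:5])[C:2](=[O:10])[O:7]2)cc1` that group is a phenyl ring joined through carbon, with a fluorine or a methoxycarbonyl group at the para position. In `CC[C:8]1=[C:4](F)[C:1](=[O:5])[C:2](=[O:10])[O:7]1` an ethyl group is joined through its methylene carbon, and in `CC(C)(C)O[C:8]1=[C:4](F)[C:1](=[O:5])[C:2](=[O:10])[O:7]1` a tert-butoxy group is joined through oxygen. The atom bound to C8 is carbon in three members and oxygen in one.

What should the group on C8 do to the barrier? From the structures one would expect positive character to gather on C8 as O7 gives up C2. The forecaster reasoned that the barrier should depend on how well the group on C8 supports that character. It reasoned that the oxygen of the tert-butoxy group should feed lone-pair density into C8 and that this member should have the lowest barrier. An aryl ring would also spread the positive character, and the forecaster judged that the 4-fluorophenyl ring should do this better than the 4-(methoxycarbonyl)phenyl ring. The forecaster reasoned that the ester group on that second ring should draw density away from it. The ethyl group was thought to offer only weak support, so it should give the highest barrier. The forecaster concluded that the barriers should rise from the tert-butoxy member through the 4-fluorophenyl member and the 4-(methoxycarbonyl)phenyl member to the ethyl member.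

What has to be known now is the height of each barrier. One convention comes with the numbers: unless something else is named, an energy here is an electronic energy at ωB97M-V/def2-TZVP on geometries from B3LYP-D3(BJ)/def2-SVP in the gas phase, and a barrier is counted from the reactant at its lowest located minimum.

Now the barriers. The blind forecast that the barriers would rise in the order the tert-butoxy member, the 4-fluorophenyl member, the 4-(methoxycarbonyl)phenyl member and the ethyl member does not hold: in rising order of the barrier in electronic energy above the reactant at its lowest located minimum at ωB97M-V/def2-TZVP//B3LYP-D3(BJ)/def2-SVP in the gas phase: the tert-butoxy member, 20.5 kcal/mol; the ethyl member, 31.1 kcal/mol; the 4-(methoxycarbonyl)phenyl member, 33.2 kcal/mol, and the 4-fluorophenyl member, 33.2 kcal/mol, about the same. How wide a span is that? The four members cover a range of 12.7 kcal/mol between the lowest and the highest value of the barrier in electronic energy above the reactant at its lowest located minimum at ωB97M-V/def2-TZVP//B3LYP-D3(BJ)/def2-SVP in the gas phase in the series.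

A sceptic wants a second quantity to set beside these heights, and the plainest candidate is the energy of the whole reaction. In rising order of the reaction energy in electronic energy between the separate, relaxed molecules of the two sides at ωB97M-V/def2-TZVP//B3LYP-D3(BJ)/def2-SVP in the gas phase: the tert-butoxy member, 9.0 kcal/mol; the ethyl member, 21.1 kcal/mol; the 4-fluorophenyl member, 23.2 kcal/mol, and the 4-(methoxycarbonyl)phenyl member, 23.4 kcal/mol, about the same. Does the reaction energy go along with the barrier here?

Among the four members, in every pair that differs in both, the lower barrier in electronic energy above the reactant at its lowest located minimum at ωB97M-V/def2-TZVP//B3LYP-D3(BJ)/def2-SVP in the gas phase goes with the lower reaction energy between the separate, relaxed molecules of the two sides.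

Next comes the transition state itself, where one may ask how far each breaking bond has gone. By bond order is meant the Wiberg bond order in the IAO basis, by charge the IAO charge, at B3LYP-D3(BJ)/def2-SVP. Where on the path does the saddle point stand? The transition state is late in all four members. That is one word for four structures, and it needs figures behind it.

How long is O7-C2 at that point? The calculation finds an O7-C2 distance of 2.20 Å at the transition state of the tert-butoxy member and an O7-C2 distance of 2.22 Å at the transition state of the ethyl member. For the remaining pair, the optimised structures have an O7-C2 distance of 2.24 Å at the transition state of the 4-fluorophenyl member and an O7-C2 distance of 2.24 Å at the transition state of the 4-(methoxycarbonyl)phenyl member.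

A distance is one measure, and the bond order is a second one worth asking of the same bond. O7-C2 stands at 83% of its change in bond order at the transition state of the tert-butoxy member, and O7-C2 stands at 84% of its change in bond order at the transition state of the ethyl member. In the remaining pair, O7-C2 stands at 85% of its change in bond order at the transition state of the 4-fluorophenyl member, and O7-C2 stands at 85% of its change in bond order at the transition state of the 4-(methoxycarbonyl)phenyl member.

And the other breaking bond, C2-C1? In rising order of the share of its change in bond order that C2-C1 has made at the transition state: the tert-butoxy member, 61%; the ethyl member, 70%, and the 4-(methoxycarbonyl)phenyl member, 72%, and the 4-fluorophenyl member, 73%, about the same. What of the two breaking bonds within one member? At the transition state of the tert-butoxy member, C2-C1 is less advanced than O7-C2.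

One check remains, on the atoms themselves. What does the ring oxygen carry? In rising order of the charge on O7 at the transition state: the tert-butoxy member, -0.47 e; the 4-fluorophenyl member, -0.43 e, and the 4-(methoxycarbonyl)phenyl member, -0.42 e, and the ethyl member, -0.41 e, about the same. And the carbon that departs with O10? In rising order of the charge on C2 at the transition state: the 4-fluorophenyl member, 0.23 e, and the 4-(methoxycarbonyl)phenyl member, 0.24 e, and the ethyl member, 0.24 e, about the same; the tert-butoxy member, 0.28 e.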